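Let us put the step on the board, `C1CC([C:5](/[CH:9]=[CH:7]\[CH3:6])=[O:1])C1>>C1CC(/[C:5](=[CH:9]/[CH:7]=[CH2:6])[OH:1])C1`, and name the bonds that have to be made and broken: H6-O1 forms and H6-C6 breaks. The step drawn here, read from left to right, is a [1,5] sigmatropic shift of hydrogen from a methyl group, cis to the carbonyl group, to the oxygen of an enone or enal, giving a dienol. Reading the drawing, H6 leaves the methyl carbon C6 and ends on the carbonyl oxygen O1. Along the chain, C6-C7 rises to a double bond, C7-C9 drops to a single bond, C9-C5 rises to a double bond and C5-O1 drops to a single bond. The four-membered ring on C5 is drawn alike on both sides, and none of its bonds stands among those we have named.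

Two questions go on the board. How high is the saddle point above the enone? And how far does that number differ from one level of theory to another?

We work with one set of structures: the saddle point and the minima on both sides were optimised at B3LYP-D3(BJ)/def2-SVP, and every other level we discuss is a single point on those geometries. The level is B3LYP-D3(BJ)/def2-SVP in the gas phase, the energies are given in electronic energy and a barrier is counted from the reactant at its lowest located minimum, unless something else is named. For the passage of H6 from C6 to O1, the calculation gives a barrier of 27.8 kcal/mol in electronic energy above the reactant at its lowest located minimum at B3LYP-D3(BJ)/def2-SVP in the gas phase. For the step as a whole, we have a reaction energy of 10.1 kcal/mol in electronic energy between the reactant and the product, each at its lowest located minimum at B3LYP-D3(BJ)/def2-SVP in the gas phase.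

Now we go through the other levels, one functional after another. We begin with the entry that shares its basis set with the geometry's own level. This single point yields a barrier of 28.3 kcal/mol in electronic energy above the reactant at its lowest located minimum at B3LYP/def2-SVP//B3LYP-D3(BJ)/def2-SVP in the gas phase. The step as a whole comes to a reaction energy of 9.9 kcal/mol in electronic energy between the reactant and the product, each at its lowest located minimum at B3LYP/def2-SVP//B3LYP-D3(BJ)/def2-SVP in the gas phase. In electronic energy in the gas phase, the change from B3LYP-D3(BJ)/def2-SVP to B3LYP/def2-SVP//B3LYP-D3(BJ)/def2-SVP moves the barrier, counted from the reactant at its lowest located minimum, by 0.5 kcal/mol: the two values count as about the same.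

Then we keep the functional of the geometry's own level and change the basis set. Here we read a barrier of 29.0 kcal/mol in electronic energy above the reactant at its lowest located minimum at B3LYP-D3(BJ)/def2-TZVP//B3LYP-D3(BJ)/def2-SVP in the gas phase. Beside it stands a reaction energy of 9.0 kcal/mol in electronic energy between the reactant and the product, each at its lowest located minimum at B3LYP-D3(BJ)/def2-TZVP//B3LYP-D3(BJ)/def2-SVP in the gas phase. In electronic energy in the gas phase, the change from B3LYP-D3(BJ)/def2-SVP to B3LYP-D3(BJ)/def2-TZVP//B3LYP-D3(BJ)/def2-SVP raises the barrier, counted from the reactant at its lowest located minimum, by 1.2 kcal/mol.

The third entry of this functional name carries another basis set again. Its single point delivers a barrier of 31.8 kcal/mol in electronic energy above the reactant at its lowest located minimum at B3LYP/6-31G(d)//B3LYP-D3(BJ)/def2-SVP in the gas phase. For the whole step, we write down a reaction energy of 14.4 kcal/mol in electronic energy between the reactant and the product, each at its lowest located minimum at B3LYP/6-31G(d)//B3LYP-D3(BJ)/def2-SVP in the gas phase. In electronic energy in the gas phase, the change from B3LYP-D3(BJ)/def2-SVP to B3LYP/6-31G(d)//B3LYP-D3(BJ)/def2-SVP raises the barrier, counted from the reactant at its lowest located minimum, by 4.0 kcal/mol.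

Now a different functional, on the basis set we have just used. The same structures give a barrier of 32.3 kcal/mol in electronic energy above the reactant at its lowest located minimum at M06-2X/6-31G(d)//B3LYP-D3(BJ)/def2-SVP in the gas phase. The two ends of the step stand apart by a reaction energy of 12.7 kcal/mol in electronic energy between the reactant and the product, each at its lowest located minimum at M06-2X/6-31G(d)//B3LYP-D3(BJ)/def2-SVP in the gas phase. In electronic energy in the gas phase, the change from B3LYP-D3(BJ)/def2-SVP to M06-2X/6-31G(d)//B3LYP-D3(BJ)/def2-SVP raises the barrier, counted from the reactant at its lowest located minimum, by 4.5 kcal/mol.

The final functional on the board shares its basis set with our second single point. Its entry is a barrier of 31.1 kcal/mol in electronic energy above the reactant at its lowest located minimum at ωB97X-D/def2-TZVP//B3LYP-D3(BJ)/def2-SVP in the gas phase. For the whole step, we note a reaction energy of 10.2 kcal/mol in electronic energy between the reactant and the product, each at its lowest located minimum at ωB97X-D/def2-TZVP//B3LYP-D3(BJ)/def2-SVP in the gas phase. In electronic energy in the gas phase, the change from B3LYP-D3(BJ)/def2-SVP to ωB97X-D/def2-TZVP//B3LYP-D3(BJ)/def2-SVP raises the barrier, counted from the reactant at its lowest located minimum, by 3.3 kcal/mol.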